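What sits on the reacting atoms? The step is drawn as `C[C:2]1([OH:7])C([CH:5]=[O:9])[C:3]1(C)C>>C[C:2](C1[CH:5]([OH:9])[C:3]1(C)C)=[O:7]`. On the left stands a three-membered carbon ring. C2 bears a methyl group and the hydroxyl group O7-H7. C3 bears two methyl groups. The third ring carbon, bonded to both, bears the formyl group, whose carbon is C5 and whose oxygen is O9. On the right a three-membered ring stands again, but its members are different: C3, C5 and the carbon that bore the formyl group. C2 now sits outside the ring in an acetyl group, and C5 bears the hydroxyl group O9-H7.

What has to happen to get from one side to the other? C3-C5 forms and C2-C3 breaks. O9-H7 forms and O7-H7 breaks. C2-O7 rises to a double bond, and C5-O9 drops to a single bond. At the saddle point the reacting atoms form a ring of six atoms: C2, C3, C5, O9, H7 and O7.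

On what structures does any energy for this step rest? The saddle point and the minima on both sides were optimised at B3LYP-D3(BJ)/def2-SVP. Every other level here is a single point on those geometries.

Three things remain open. How high is the barrier? How does the product end stand against the reactant end? And how far do these numbers differ from one level to another?

What follows is electronic energy at B3LYP-D3(BJ)/def2-SVP in the gas phase wherever nothing else is named, with each barrier counted from the minimum at the reactant end of the path. The calculation finds a barrier in electronic energy above the minimum at the reactant end of the path at B3LYP-D3(BJ)/def2-SVP in the gas phase that comes to 41.3 kcal/mol. What of the net change? The step has a reaction energy in electronic energy between the minima at the two ends of the path at B3LYP-D3(BJ)/def2-SVP in the gas phase that comes to -3.9 kcal/mol.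

Do those two numbers belong to the step alone, or also to the level that produced them? A sceptic asks for another level on the very same structures, and a single point there is the next thing to consult. This single point delivers a barrier in electronic energy above the minimum at the reactant end of the path at M06-2X/def2-TZVP//B3LYP-D3(BJ)/def2-SVP in the gas phase that comes to 48.9 kcal/mol. For the net change it delivers a reaction energy in electronic energy between the minima at the two ends of the path at M06-2X/def2-TZVP//B3LYP-D3(BJ)/def2-SVP in the gas phase that comes to -4.4 kcal/mol. What is the shift in the barrier? In electronic energy in the gas phase, the change from B3LYP-D3(BJ)/def2-SVP to M06-2X/def2-TZVP//B3LYP-D3(BJ)/def2-SVP raises the barrier, counted from the minimum at the reactant end of the path, by 7.6 kcal/mol.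

One further level remains to be asked, again as a single point on those structures. Its answer for the climb is a barrier in electronic energy above the minimum at the reactant end of the path at ωB97M-V/def2-TZVP//B3LYP-D3(BJ)/def2-SVP in the gas phase that comes to 48.7 kcal/mol. For the net change its answer is a reaction energy in electronic energy between the minima at the two ends of the path at ωB97M-V/def2-TZVP//B3LYP-D3(BJ)/def2-SVP in the gas phase that comes to -4.4 kcal/mol. And the shift in the barrier this time? In electronic energy in the gas phase, the change from B3LYP-D3(BJ)/def2-SVP to ωB97M-V/def2-TZVP//B3LYP-D3(BJ)/def2-SVP raises the barrier, counted from the minimum at the reactant end of the path, by 7.4 kcal/mol.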